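How far along its path does the saddle point of this step lie, and where does that place the step among its like?

At the reactant end of the path, before any bond has started to change, the step stands as drawn: `O=[c:7]1[o:8][n:3][c:2](-[c:9]2ccccc2Cl)[o:5]1>>O=[C:7]=[O:8].Clc1cccc[c:9]1[N:3]=[C:2]=[O:5]`. As drawn, from left to right, this step is a loss of carbon dioxide from a dioxazolone to an isocyanate (the Lossen type).

The reactant, `O=[c:7]1[o:8][n:3][c:2](-[c:9]2ccccc2Cl)[o:5]1`, is one neutral molecule built on a five-membered ring of two carbons, two oxygens and one nitrogen, and it also holds a benzene ring. Going round that ring by labels, C7 is joined to O8, O8 to N3, N3 to C2, C2 to O5, and O5 back to C7. C7 bears a carbonyl oxygen outside the ring, so this carbon is bonded to three oxygens. C2 bears the benzene ring, joined through its carbon C9, and so has nitrogen, oxygen and carbon as neighbours. On the benzene ring, the carbon next to C9 bears a chlorine atom, which places the chlorine ortho to the bond from C9 to C2; the other four carbons of that ring carry hydrogen. N3, O8 and O5 bear no group of their own: each stands with its two ring neighbours alone.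

One bond forms in this step and three break. C9-N3 forms, so the benzene ring ends up on nitrogen. C9-C2 breaks, and the benzene ring leaves C2. N3-O8 breaks and C7-O5 breaks, so the ring opens at two places and yields two fragments. C2-O5 rises to a double bond, and O8-C7 rises to a double bond. The fragment holding C7 is carbon dioxide, `O=[C:7]=[O:8]`, with C7 doubly bonded to O8 and to the carbonyl oxygen that it already bore in the reactant. The other fragment is the isocyanate `Clc1cccc[c:9]1[N:3]=[C:2]=[O:5]`, in which C9 is bonded to N3, N3 to C2 and C2 to O5, and the chlorine still stands on the carbon next to C9.

How far a bond has come means the share that it has made of its change in Wiberg bond order between the path's two ends; energies are electronic, at B3LYP-D3(BJ)/def2-SVP, in the gas phase, counted from the minimum at the reactant end of the path. This step's barrier is 38.7 kcal/mol and its reaction energy -51.1 kcal/mol. At the saddle point C9-N3 measures 2.13 Å (bond order 0.18), C9-C2 measures 1.53 Å (bond order 0.84), N3-O8 measures 1.93 Å (bond order 0.36) and C7-O5 measures 2.10 Å (bond order 0.21). 44%: so far, on the mean, the four forming and breaking bonds have come at the saddle point; over 255 steps of the class, computed alike, the median is 45%, and the middle eight tenths run from 44% to 46%: this step lies at the lower edge of that span, within a point of its end. Up to a reaction energy of -46.1 kcal/mol, their median, these steps make up the more downhill half, with saddle points at a median of 45%; the other half at 45%: within a point of each other: in this class the two halves do not part; this step is of the more downhill half. Three classes, computed alike and ordered by their median reaction energies, each with that median and, behind it, the median of how far the bonds have come at its saddle points: this step's own class, 255 steps: -46.1 kcal/mol, 45%; 32 steps of the kind a 1,3-dipolar cycloaddition of a nitrone to a thiocarbonyl group: -15.2 kcal/mol, 34%; 36 steps of the kind a [2+2] cycloreversion of a beta-lactam to an alkene and an isocyanate: +13.8 kcal/mol, 66%. A next step of this step's class has one point to allow for around the class's median: eight of ten or more of its steps keep within that.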